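Which bonds have to be made and broken in `N#CC[N:6]=[N+:3]=[N-:4].CC[C:2]#[C:5]C>>CC[c:2]1[n:4][n:3][n:6](CC#N)[c:5]1C`?

The step drawn here, read from left to right, is a 1,3-dipolar cycloaddition of an azide to an alkyne.

Two bonds have to be made: N6-C5 and N4-C2. No bond breaks outright. N3-N4 and C5-C2 remain in the product, and both become bonds of the new ring.

What is the first molecule? `N#CC[N:6]=[N+:3]=[N-:4]` is azidoacetonitrile, a chain of three nitrogens on a methylene carbon that also bears a cyano group. N6 is the nitrogen joined to that methylene carbon, and it is double-bonded to N3. N3 carries a formal positive charge and is double-bonded to N4. N4 is the terminal nitrogen and carries a formal negative charge. The two ends of the chain, N6 and N4, are the reacting nitrogens. N3 stands between them and forms no new bond.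

What is the second molecule? `C[C:5]#[C:2]CC` is an alkyne of five carbons, with its triple bond C5-C2 inside the chain. C5 bears a methyl group and C2 bears an ethyl group. Neither alkyne carbon carries a hydrogen.

Which end meets which? As drawn, N6, with its cyanomethyl group, bonds to C5, the carbon with the methyl group. N4, the terminal nitrogen, bonds to C2, the carbon with the ethyl group.

What does the product hold? `CC[c:2]1[n:4][n:3][n:6](CC#N)[c:5]1C` is a triazole, with a five-membered ring of C2, N4, N3, N6 and C5. The three nitrogens stand side by side in it. N6 bears the cyanomethyl group, C5 the methyl group and C2 the ethyl group, while N3 and N4 bear nothing outside the ring. The drawn product has no formal charges.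

In this class two molecules meet at the saddle point; level, geometries and harmonic frequencies: B3LYP-D3(BJ)/def2-SVP; ideal gases, 298.15 K, 1 atm each; barriers count from the separated molecules.

The Gibbs free energy of activation is the electronic barrier plus the changes in zero-point energy and thermal enthalpy, plus the entropy term, which is minus the temperature times the change in entropy.

In electronic energy 13.7 kcal/mol, in free energy 28.3 kcal/mol: this reaction's correction comes to +14.6 kcal/mol.

By itself the entropy term is +14.3 kcal/mol: two molecules that moved freely are one unit at the saddle point, and that motion is now vibration.

Four in five of 132 counted reactions of the class show a correction from +11.5 kcal/mol to +14.1 kcal/mol, median +12.4 kcal/mol; here it lies over that range.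

For a further reaction of the class: its electronic barrier plus 12.4 kcal/mol, margin 1.7 kcal/mol: enough in at least four of five counted reactions.

Here: 26.1 kcal/mol by the sum, 28.3 kcal/mol by the calculation: 2.2 kcal/mol apart, outside the margin.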